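The bonds to be made and broken in `C/[N:7]=[C:6](\C1CCCC1)[N:2]=[N+:5]=[N-:9]>>C[n:7]1[c:6](C2CCCC2)[n:2][n:5][n:9]1` lie among five labelled atoms: N7, C6, N2, N5 and N9. As drawn, from left to right, this step is an azide-tetrazole ring closure.

The reactant is a molecule built around C6. This carbon carries three substituents: the cyclopentyl group through a carbon-carbon single bond, N7 through a double bond, and the azide group through a single bond to N2. N7 bears a methyl group in addition to its double bond to C6. The azide group is a linear run of three nitrogens, N2, N5 and N9, drawn with two double bonds, a formal positive charge on the central N5 and a formal negative charge on the terminal N9. The reacting atoms therefore form a chain of five, running from N7 through C6, N2 and N5 to N9, and as drawn no bond joins the two ends of that chain.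

One new bond is needed, N7-N9, and it closes the chain on itself. No bond has to be broken. In the same step N7-C6 and N2-N5 drop to single bonds and C6-N2 gains double-bond character, while N5-N9 remains a bond of the new ring. The product is a five-membered tetrazole ring of one carbon and four nitrogens, in which N7 now bears the methyl group and bonds to both C6 and N9, C6 bears the cyclopentyl group, and the formal charges of the azide group are gone.

On geometries from B3LYP-D3(BJ)/def2-SVP throughout: electronic energies in the gas phase, with barriers from the reactant at its lowest located minimum. From B3LYP/def2-SVP to B3LYP-D3(BJ)/def2-SVP this step's barrier goes from 13.8 kcal/mol to 13.2 kcal/mol: by -0.6 kcal/mol. Of its class 355 steps are computed alike: for them that move has a median of -0.6 kcal/mol, and eight of ten lie between -1.0 kcal/mol and -0.5 kcal/mol: this step lies inside that span. What to allow for on a next step of this class computed alike: 0.4 kcal/mol around the barrier at B3LYP/def2-SVP with the class's median added, as in eight of ten or more of these steps. Tried on this step: 13.2 kcal/mol expected, 13.2 kcal/mol found at B3LYP-D3(BJ)/def2-SVP: off by 0.0 kcal/mol, inside the allowance.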